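`C/[N:2]=[CH:5]/[O:3][C:8](=O)c1c(F)c(F)c(F)c(F)c1F`

Question: which bonds change at the labelled atoms in this step, and how far is its barrier corrected?

With a methyl group on N2, a hydrogen on C5 and a pentafluorophenyl ring on C8, the step as drawn is `C/[N:2]=[CH:5]/[O:3][C:8](=O)c1c(F)c(F)c(F)c(F)c1F>>C[N:2]([CH:5]=[O:3])[C:8](=O)c1c(F)c(F)c(F)c(F)c1F`. As drawn, from left to right, this step is a Mumm rearrangement.

The step has one reactant and one product, and the two are isomers. The reactant holds a chain of four reacting atoms: N2, C5, O3 and C8. N2 and C5 are joined by a double bond, while C5-O3 and O3-C8 are single bonds. C8 is a carbonyl carbon, bonded to O3, to its own unlabelled oxygen and to the ring. The ring has six carbons, five of them bearing fluorine. N2 and C8 stand at the two ends of the chain, with C5 and O3 between them, and no bond joins them in the reactant.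

Between these two ends N2-C8 forms, a new bond, and O3-C8 breaks. In the same step C5-N2 drops to a single bond and C5-O3 rises to a double bond. In the product N2 now bears three carbon atoms: that of the methyl group, C5 and C8. C5, with its hydrogen and doubly bonded O3, is now a formyl group, and O3 bears C5 alone.

In this class one molecule passes through the saddle point; level, geometries and harmonic frequencies: B3LYP-D3(BJ)/def2-SVP, gas phase; both barriers count from the reactant at its lowest located minimum. Zero-point energy is what a molecule's vibrations keep at absolute zero; a barrier takes in its change from starting point to saddle point. This step's barrier goes from 21.0 kcal/mol in electronic energy to 20.0 kcal/mol with zero-point energy: by -1.0 kcal/mol. 155 of this class's steps give a median correction of -0.8 kcal/mol; their middle four fifths span -1.1 kcal/mol to -0.6 kcal/mol; the step told here lies inside that range. The class's lesson for a further step: electronic barrier less 0.8 kcal/mol for the barrier with zero-point energy; a margin of 0.3 kcal/mol covered at least four in five counted steps. Checked on this step itself: 20.2 kcal/mol from the rule, 20.0 kcal/mol from the calculation, a distance of 0.2 kcal/mol, inside the margin.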